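Notes on the bromoethane step. What the forecaster could see: the structures and which bonds change. What it could not see: any number from the calculation. The reaction as drawn: `c1(ncc2c([c:3]1[O-:5])nccc2)C(=O)NCc1ccc(cc1C(NC)=O)F.C[CH2:1][Br:2]>>Fc1cc(c(cc1)CNC(c1ncc2c([c:3]1[O:5][CH2:1]C)nccc2)=O)C(NC)=O.[Br-:2]`.

As drawn, the step is a halide displacement at carbon by an aryloxide.

The substrate is an anion. O5 bears the formal negative charge and sits on C3 of a fused bicyclic ring with two ring nitrogens. The ring carbon next to C3 bears a carboxamide, and the side arm of that amide reaches a fluorinated benzene ring with a second amide on it. In the bromoethane, C1 is the methylene carbon, bonded to Br2 and to a methyl group. O5-C1 forms and C1-Br2 breaks.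

The forecaster judged O5 a weak nucleophile for an oxygen anion. It reasoned that the charge on O5 would spread through C3 into the electron-poor ring system. It thought the neighbouring carboxamide would withdraw further. It also pictured the amide hydrogen in contact with O5, and it reasoned that this contact would have to weaken in part. The forecaster expected a penalty from the methyl group on C1, compared with a methyl halide. Bromide should be a good leaving group. The forecaster expected the step to release energy, but it expected no strong release from so stabilized an oxide. It assumed the free energy correction would change little between the two aggregates. The forecaster concluded that the barrier would stand above that of a simple alkoxide. With a weak nucleophile and a small driving force, the transition state should be somewhat late. It expected C1-Br2 to be clearly stretched, and it expected O5-C1 to stay longer than a finished ether bond.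

Both energies and geometries were produced by a neural network potential named OrbMol v2. For the energies, values are gas-phase free energy (low modes treated after Grimme, 1 atm and 298 K), counted from the complex of both partners, save where noted.

The step costs a 23.4 kcal/mol barrier, and the blind guess of 22.0 kcal/mol for the barrier lies 1.4 kcal/mol under the calculated value. The barrier comes from a single initial conformer.

Now the bonds. Before any bond order, a note on terms: GFN2-xTB supplied both the charges and the Wiberg bond orders. The transition state has O5-C1 with a bond order of 0.37 at the saddle, C1-Br2 with a bond order of 0.43 and C3-O5 with a bond order of 1.29.

And the charge between the partners? The substrate has given up charge at the saddle point, and the bromoethane has taken up charge at the transition state.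

Then the distances, beginning with the ether bond. The product holds an O5-C1 distance of 1.44 Å at the product end. The saddle point has O5-C1 at 1.95 Å in the transition state. The forecast of 2.00 Å for O5-C1 is 0.05 Å longer than the calculated value.

On to the bromine side. The reactant shows C1-Br2 of length 1.97 Å at the path's reactant end. The saddle point has C1-Br2 at 2.58 Å at the saddle. The guess of 2.40 Å for C1-Br2 is 0.18 Å shorter than the calculated value. The potential aims to copy ωB97M-V in def2-TZVPD.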